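`C[C:7]1(C)[S:4][CH:1]=[CH:8][CH:2]=[C:6]1c1ccccc1Cl`

Two methyl groups sit on C7, the saturated ring carbon, and C7 is bonded directly to S4. The next ring atom, C6, carries a phenyl ring with a chlorine on the carbon beside the point of attachment. On its other side S4 is bonded to C1, a ring CH that is double-bonded to C8, while C2 is a ring CH double-bonded to C6. The step as drawn: `C[C:7]1(C)[S:4][CH:1]=[CH:8][CH:2]=[C:6]1c1ccccc1Cl>>C[C:7](C)=[C:6](c1ccccc1Cl)/[CH:2]=[CH:8]\[CH:1]=[S:4]`. As drawn, from left to right, this step is a six-electron ring opening of a 2H-thiopyran, in which the bond from sulfur to the saturated ring carbon breaks, to an open-chain thiocarbonyl compound with a cis middle double bond.

Only S4-C7 breaks. In the drawing, S4-C1, C7-C6 and C2-C8 each rise to a double bond, while C6-C2 and C8-C1 each drop to a single bond.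

From the structures one would expect all this shifting of double bonds to hang on the one cleavage, so no intermediate should appear and a single transition state should carry the path in one stage. The forecaster reasoned that the two methyls on C7 would weaken the bond to sulfur and would help the new double bond to C6. Against that, a thiocarbonyl group was thought to be a poor replacement for what the ring gives up. The open chain should then lie well above the closed ring, and the step should cost energy. The transition state would then look like the product and stand late on the path. The forecaster judged that the weak bond and the costly thiocarbonyl would between them fix the height of the barrier.

Now for the path. Unless something else is named, barriers are counted from the minimum at the reactant end of the path and given in electronic energy, in the gas phase, at B3LYP-D3(BJ)/def2-SVP. By bond order is meant the Wiberg bond order in the IAO basis. Take S4-C7: the point at 2% of the stretch of the path in which the bonds change has an electronic energy at B3LYP-D3(BJ)/def2-SVP in the gas phase of 5.5 kcal/mol above the minimum at the reactant end of the path, with 1.99 Å for S4-C7 (bond order 0.89). Staying with S4-C7, the point at 49% of that stretch has an energy of 20.5 kcal/mol, with 2.52 Å for S4-C7 (bond order 0.43). At 49% of that stretch the path is not yet at its end: the energy there lies 3.1 kcal/mol above the minimum at the product end of the path. The step has a 17.4 kcal/mol reaction energy in electronic energy between the minima at the two ends of the path at B3LYP-D3(BJ)/def2-SVP in the gas phase.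

Where does the transition state lie? The transition state lies at 64% of the stretch of the path in which the bonds change. The blind forecast that the transition state would be late holds: judged by how far the bond change has come at the transition state, 76% (under 40% early, over 60% late), the transition state is late; the per cent of the stretch says where it lies on the way, which is another measure. As for the shape of the path, the blind forecast that the path would run in one stage holds: the path has a single stage.

How high is the climb? The calculation gives a 29.3 kcal/mol barrier in electronic energy above the minimum at the reactant end of the path at ωB97M-V/def2-TZVP//B3LYP-D3(BJ)/def2-SVP in the gas phase. Beside it stands a 21.3 kcal/mol barrier in electronic energy above the minimum at the reactant end of the path at B3LYP-D3(BJ)/def2-SVP in the gas phase. The blind forecast of 29.0 kcal/mol for the barrier in electronic energy above the minimum at the reactant end of the path at B3LYP-D3(BJ)/def2-SVP in the gas phase lies 7.7 kcal/mol over the calculated value.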